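In the reactant `C/[CH:7]=[CH:9]\[C:1](C)(C)[CH:8]=O` the carbon C1 is quaternary. It carries two methyl groups, the formyl carbon C8 and the alkene carbon C9. C9 is joined by a double bond to C7, which bears one hydrogen and one methyl group. C1, C9 and C7 thus make a chain of three carbons with the formyl group at one end. In the product `C[CH:7]([CH:8]=O)[CH:9]=[C:1](C)C` the formyl group stands at the other end of that chain. C7 now carries the formyl carbon, a methyl group and a hydrogen, and C1 is an alkene carbon that keeps both of its methyl groups. The drawn structures fix the bond changes. C1-C8 breaks. C8-C7 forms. C9-C7 drops to a single bond, and C1-C9 rises to a double bond. C8, C1, C9 and C7 are the reacting atoms, and at the transition state they form a ring of four atoms.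

From the structures alone the forecaster reasoned that a group migrating over three carbons could not keep good overlap at both ends at once. It therefore expected the formyl carbon to let go of C1 before engaging C7. The forecaster argued that the two methyl groups on C1 should weaken the departing bond and should support radical character at C1, so that cleavage would carry the ascent. The path was expected to run in two stages, with cleavage and then bond formation. The forecaster pictured a saddle point roughly midway along the path. The cost, the forecaster thought, should lie above ordinary pericyclic barriers and below a clean homolysis of an allylic carbon-carbon bond.

To follow the path, two conventions are needed: energies are given in electronic energy at B3LYP-D3(BJ)/def2-SVP in the gas phase, unless something else is named, and a barrier is counted from the minimum at the reactant end of the path, and the bond orders are of Wiberg's kind, in the IAO basis. The place to look is the formyl carbon C8 and its two distances, one to each end of the three-carbon chain. Near the middle of the path, at 50% of the stretch of the path in which the bonds change the electronic energy at B3LYP-D3(BJ)/def2-SVP in the gas phase is 56.6 kcal/mol above the minimum at the reactant end of the path, with C8-C7 at 2.10 Å (bond order 0.40), C1-C8 at 2.11 Å (0.37). For the location of the saddle point, the transition state lies at 49% of the stretch of the path in which the bonds change. The blind forecast that the transition state would be central holds: judged by how far the bond changes have come, the transition state is central.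

What does the profile look like on either side of this point? The forecast that the path would run in two stages does not hold: the path has a single stage. Then comes the sequence of the two bonds to C8, for which two markers are available: C1-C8 is half changed at 42% of the stretch of the path in which the bonds change, and C8-C7 is half changed at 56% of that stretch. On that question, the blind forecast that C1-C8 would change before C8-C7 along the path has the numbers leaning in its favour: they put C1-C8 ahead, though not by enough on every measure for a firm call.

The next thing to look at is the product end, where C8 has settled on C7. There, at 98% of the stretch of the path in which the bonds change the electronic energy at B3LYP-D3(BJ)/def2-SVP in the gas phase is 16.4 kcal/mol above the minimum at the reactant end of the path, with C8-C7 at 1.56 Å (bond order 0.92), C1-C8 at 2.55 Å (0.07).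

How high is the climb? The optimised path yields a barrier in electronic energy above the minimum at the reactant end of the path at B3LYP-D3(BJ)/def2-SVP in the gas phase that comes to 56.6 kcal/mol. Single-point energies on the same geometries give a barrier in electronic energy above the minimum at the reactant end of the path at ωB97M-V/def2-TZVP//B3LYP-D3(BJ)/def2-SVP in the gas phase that comes to 61.1 kcal/mol. As to the height, the blind forecast of 48.0 kcal/mol for the barrier in electronic energy above the minimum at the reactant end of the path at B3LYP-D3(BJ)/def2-SVP in the gas phase was 8.6 kcal/mol too low.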